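`c1csc([C:6]#[N+:3][O-:8])c1.N#CC[CH:7]=[CH2:1]`

Two new bonds have to be made, C6-C1 and O8-C7, and the whole step can be read from the drawing: `c1csc([C:6]#[N+:3][O-:8])c1.N#CC[CH:7]=[CH2:1]>>N#CC[C@H:7]1[O:8][N:3]=[C:6](c2cccs2)[CH2:1]1`. On the left, C6 carries the thiophene ring and is joined to N3, which holds O8. C1 and C7 are the two alkene carbons, with the cyano-bearing chain on C7. Nothing has to break outright. C1-C7 drops to a single bond, and C6-N3, drawn triple on the left, is drawn double on the right. C6, N3, O8, C7 and C1 end up in one ring of five atoms. As drawn, from left to right, this step is a 1,3-dipolar cycloaddition of a nitrile oxide to an alkene.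

A synthetic chemist reading this wants to know how high the barrier is, and that question splits at once. Does one saddle point give one number, or several? Which kind of energy goes into the number? How far does it move from one method to another?

To keep the bookkeeping straight, unless the sentence names something else, read every energy as electronic energy at ωB97M-V/def2-TZVP on geometries from B3LYP-D3(BJ)/def2-SVP in the gas phase and every barrier as measured from the separated molecules. The calculation places the saddle point at a barrier of 11.1 kcal/mol at ωB97M-V/def2-TZVP//B3LYP-D3(BJ)/def2-SVP in the gas phase, in electronic energy, above the separated molecules.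

Now take the same saddle point through one kind of energy after another. Next comes a barrier of 11.9 kcal/mol at ωB97M-V/def2-TZVP//B3LYP-D3(BJ)/def2-SVP in the gas phase, in electronic energy with zero-point energy, above the separated molecules. The enthalpy of activation is the difference in enthalpy between the saddle point and the separated starting molecules at a given temperature. For this step the figure is a barrier of 11.5 kcal/mol at ωB97M-V/def2-TZVP//B3LYP-D3(BJ)/def2-SVP in the gas phase, in enthalpy, above the separated molecules. I plan reactions around free energy, and here the entry is a barrier of 22.9 kcal/mol at ωB97M-V/def2-TZVP//B3LYP-D3(BJ)/def2-SVP in the gas phase, in free energy (harmonic, 1 atm), above the separated molecules. Handling the low modes differently gives a barrier of 24.7 kcal/mol at ωB97M-V/def2-TZVP//B3LYP-D3(BJ)/def2-SVP in the gas phase, in free energy (low modes after Grimme, 1 atm), above the separated molecules. Changing the standard state leaves two further entries. The harmonic treatment comes to a barrier of 21.0 kcal/mol at ωB97M-V/def2-TZVP//B3LYP-D3(BJ)/def2-SVP in the gas phase, in free energy (harmonic, 1 M), above the separated molecules. The low-mode treatment comes to a barrier of 22.9 kcal/mol at ωB97M-V/def2-TZVP//B3LYP-D3(BJ)/def2-SVP in the gas phase, in free energy (low modes after Grimme, 1 M), above the separated molecules.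

Now hold the structures still and change only the method. Keeping the structures of the saddle point and of the minima on both sides as B3LYP-D3(BJ)/def2-SVP gave them, the barrier in electronic energy above the separated molecules in the gas phase is 7.2 kcal/mol at B3LYP-D3(BJ)/def2-SVP, 12.7 kcal/mol at B3LYP/6-31G(d), 12.0 kcal/mol at M06-2X/6-311+G(d,p), 9.2 kcal/mol at PBE0-D3(BJ)/def2-TZVP and 11.1 kcal/mol at ωB97M-V/def2-TZVP. Each method can also be set against the level that produced the geometry. Going from B3LYP-D3(BJ)/def2-SVP to B3LYP/6-31G(d)//B3LYP-D3(BJ)/def2-SVP, in electronic energy in the gas phase, raises the barrier, counted from the separated molecules, by 5.5 kcal/mol. Going from B3LYP-D3(BJ)/def2-SVP to M06-2X/6-311+G(d,p)//B3LYP-D3(BJ)/def2-SVP, in electronic energy in the gas phase, raises the barrier, counted from the separated molecules, by 4.8 kcal/mol. Going from B3LYP-D3(BJ)/def2-SVP to PBE0-D3(BJ)/def2-TZVP//B3LYP-D3(BJ)/def2-SVP, in electronic energy in the gas phase, raises the barrier, counted from the separated molecules, by 2.0 kcal/mol.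

The ring closure comes with a -36.3 kcal/mol reaction energy at B3LYP-D3(BJ)/def2-SVP in the gas phase, in electronic energy, between the minima at the two ends of the path. The step ends with a -45.3 kcal/mol reaction energy at ωB97M-V/def2-TZVP//B3LYP-D3(BJ)/def2-SVP in the gas phase, in electronic energy, between the minima at the two ends of the path.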